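The bonds to be made and broken can be read off the drawn reaction, `C/[C:5]([C:6]#N)=[CH:8]/[CH:9]=O>>C[C:5]#[CH:8].N#[C:6][CH:9]=O`: C9-C6 forms, C5-C6 breaks and C9-C8 breaks. Steps of two public data sets, computed anew, with the same pattern of forming, breaking and order-changing bonds between the same elements make up its class.

What is the starting molecule? It is `C/[C:5]([C:6]#N)=[CH:8]/[CH:9]=O`, an open-chain unsaturated aldehyde. C9 is the aldehyde carbon, with one hydrogen and a double bond to oxygen. Its single bond runs to C8, which bears one hydrogen and a double bond to C5. C5 carries a methyl group and, through C6, the cyano group. The drawn double bond is fixed: C6 and C9 stand on one side of C5-C8, the methyl group on the other.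

What sits at the four reacting atoms beyond the bonds that change? C5 bears the methyl group, C8 a hydrogen, C9 a hydrogen and the oxygen, and C6 the nitrogen of its triple bond. All of these stay in place through the step: the methyl group remains on C5, each hydrogen remains on its carbon, and the carbon-oxygen and carbon-nitrogen bonds are drawn alike on both sides of the arrow.

What comes out? One molecule gives two, `[CH:8]#[C:5]C` and `N#[C:6][CH:9]=O`. Propyne is the hydrocarbon, where C5-C8 rises to a triple bond. The other product is formyl cyanide, whose new bond C9-C6 places the cyano group on the aldehyde carbon.

Where do the changing bonds meet? At the saddle point the reacting atoms C5, C6, C9 and C8 form a ring of four atoms, with C5-C6, C9-C6, C9-C8 and C5-C8 as its sides.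

On geometries from B3LYP-D3(BJ)/def2-SVP throughout: electronic energies in the gas phase, with barriers from the minimum at the reactant end of the path. This step's barrier reads 94.5 kcal/mol at B3LYP/def2-SVP and 94.4 kcal/mol at B3LYP-D3(BJ)/def2-SVP, a move by -0.1 kcal/mol. In its class, 64 steps computed alike, the same change comes to -0.1 kcal/mol in the median and to between -0.8 kcal/mol and +0.5 kcal/mol in eight of ten: this step lies inside that span. A small median move, -0.1 kcal/mol: what counts on a next step of this class computed alike is the allowance, 0.7 kcal/mol around the barrier at B3LYP/def2-SVP with the median added: it held in eight of ten or more of these steps. On this step itself 94.5 kcal/mol with the median added gives 94.4 kcal/mol, 0.0 kcal/mol from the 94.4 kcal/mol at B3LYP-D3(BJ)/def2-SVP: within that allowance; with nothing added the two barriers lie 0.1 kcal/mol apart; this step is one of the 64 steps counted.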